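Student: What happens to the bonds in this step, and how much does its barrier depend on which of two calculations I use?

Tutor: Begin with the groups on the reacting atoms, which you can read from the drawing: `C[C:4](N)=[C:8](C)C.C[C:9](=O)[NH2:5]>>C[C:9](=O)[C@@:4](C)(N)[C:8](C)(C)[NH2:5]`. A class here gathers steps in which the same bonds change; in this step a carbon-carbon bond forms, a carbon-nitrogen bond forms, a carbon-nitrogen bond breaks and a carbon-carbon double bond becomes a single bond; its fellow members are steps that start from two molecules, from a public data set, recomputed here. The sorting looks at the changing bonds and at which of them share an atom, at nothing beyond in the molecules; the members hold up to 10 non-hydrogen atoms.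

The first molecule is an alkene with four substituents on its double bond. C4 carries a methyl group and an amino group, and C8 carries two methyl groups, so neither alkene carbon bears a hydrogen. The second molecule is acetamide. Its carbonyl carbon C9 carries a methyl group and a doubly bonded oxygen and is joined by a single bond to the amide nitrogen N5, which bears two hydrogens.

Two bonds form and one breaks. C9-N5 breaks, C9-C4 forms between the carbonyl carbon and the amino-bearing alkene carbon, and N5-C8 forms between the nitrogen and the alkene carbon with the two methyl groups. C4-C8 drops to a single bond. At the saddle point the reacting atoms C4, C8, N5 and C9 form a ring of four atoms.

In the product C9 is a ketone carbon. C4 is a stereocentre, drawn with one configuration, and bears the acetyl group, a methyl group, an amino group and C8. C8 bears N5 as a new amino group beside its two methyl groups.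

On geometries from B3LYP-D3(BJ)/def2-SVP throughout: electronic energies in the gas phase, with barriers from the separated molecules. Between B3LYP/def2-SVP and B3LYP-D3(BJ)/def2-SVP this step's barrier moves by -9.5 kcal/mol: from 59.9 kcal/mol to 50.4 kcal/mol. The class's own record, 217 steps computed alike: a median move of -7.1 kcal/mol, eight of ten from -9.3 kcal/mol to -5.9 kcal/mol: this step lies under the lower end of that span. The barrier at B3LYP-D3(BJ)/def2-SVP of a next step computed alike is estimated by its barrier at B3LYP/def2-SVP with the class's median added, give or take 2.2 kcal/mol: eight of ten or more of the counted steps lay inside. With nothing added this step's barriers at B3LYP/def2-SVP and at B3LYP-D3(BJ)/def2-SVP lie 9.5 kcal/mol apart; the sum with the median, 52.8 kcal/mol, is 2.4 kcal/mol off, outside the allowance. This step is itself among the 217 steps counted.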